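`O=C1CC[N+:8](=[CH2:9])[N-:1]1.C[CH:6]=[CH2:5]>>C[C@@H:6]1[N:1]2C(=O)CC[N:8]2[CH2:9][CH2:5]1`

`O=C1CC[N+:8](=[CH2:9])[N-:1]1.CC(=O)N[CH:6]=[CH2:5]>>CC(=O)N[C@H:6]1[N:1]2C(=O)CC[N:8]2[CH2:9][CH2:5]1`

The two reactions shown share their class: either one, taken from left to right as drawn, is a 1,3-dipolar cycloaddition of an azomethine imine to an alkene.

Both the methyl member and the acetamido member start from the same azomethine imine on the left-hand side: a five-membered ring in which N1 and N8 are bonded to each other, with N1 negative and next to the carbonyl carbon, and N8 positive and double-bonded to the exocyclic methylene carbon C9. Beside it stands an alkene, its double bond between C5 and C6, with C5 as the bare methylene end. On the right-hand side of each reaction there is one molecule: two five-membered rings sharing the bond between the two nitrogens. Two bonds form, C9-C5 and N1-C6, and they close the new ring of N1, C6, C5, C9 and N8. C9-N8 drops to a single bond, C5-C6 drops to a single bond, and the charges on N1 and N8 are gone. The one group that changes is the substituent on C6: a methyl group in the methyl member, an acetamido group attached through its nitrogen in the acetamido member. On both sides of each reaction it sits directly on C6, an atom whose bonds change; on the right-hand side C6 is a ring carbon bonded to N1.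

Right-hand side less left-hand side, taken between the separate, relaxed molecules of the two sides: that is either member's reaction energy; reactants and products keep the structures optimised at B3LYP-D3(BJ)/def2-SVP, where their harmonic frequencies are computed as well; lower means more negative or less positive, and a lower member is named only where the two differ by more than 1.0 kcal/mol; neither the level nor the medium changes: each number is a reaction energy at B3LYP-D3(BJ)/def2-SVP in the gas phase; in the zero-point-corrected energy each molecule's electronic energy is raised by the zero-point energy of its harmonic vibrations. In electronic energy the reaction energy of the methyl member is -44.6 kcal/mol and that of the acetamido member -40.3 kcal/mol: a difference of 4.3 kcal/mol, and the methyl member lies lower. The reaction energies in the zero-point-corrected energy are -39.3 kcal/mol (the methyl member) and -35.3 kcal/mol (the acetamido member); the two differ by 4.0 kcal/mol, with the methyl member the lower. Run the acetamido member's reaction forwards and the methyl member's backwards, on paper: the energy of that exchange is the acetamido member's reaction energy less the methyl member's. The shifts from electronic energy to the zero-point-corrected energy are +5.3 kcal/mol (the methyl member) and +5.0 kcal/mol (the acetamido member); the difference reads +4.3 kcal/mol in electronic energy and +4.0 kcal/mol in the zero-point-corrected energy and so changes by 0.3 kcal/mol. In this class, where 288 pairs of 303 reactions are counted, by size, reaction energies shift by 4.9 kcal/mol in the median and differences change by 0.2 kcal/mol; eight in ten differences change by no more than 0.5 kcal/mol; for the 200 pairs that can be ranked in electronic energy, the ranking in the zero-point-corrected energy is the same in 184, reversed in none and too close to call in 16; this pair is one of the pairs counted for the class. Given a further pair from this class, the difference in electronic energy serves as the estimate in the zero-point-corrected energy, to within 0.5 kcal/mol eight times out of ten; the lower member stays the lower in 184 of 200 pairs that can be ranked; single reaction energies are shifted at least twice as much, 4.9 kcal/mol against 0.2 kcal/mol in the median; whether the harmonic treatment is right in itself, these counts do not say. This pair: a change of 0.3 kcal/mol in the difference, within the 0.5 kcal/mol that covers eight pairs in ten; the methyl member stays the lower member, in electronic energy and in the zero-point-corrected energy.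

How often such an estimate holds was counted on some computed cases of the class; for further cases it may hold less often.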